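`C[Si](C)(C)O[C:8](/[CH:6]=[CH:1]\[CH:5]=[CH2:7])=[CH2:2]`

C7-C2 is the one bond that has to be made: the two methylene ends of the chain join, and this new bond closes the ring. No bond breaks as drawn; the remaining changes are shifts of the double bonds. C7-C5 drops to a single bond, C1-C6 drops to a single bond, and C8-C2 drops to a single bond. C5-C1 rises to a double bond, and C6-C8 rises to a double bond. The whole change is `C[Si](C)(C)O[C:8](/[CH:6]=[CH:1]\[CH:5]=[CH2:7])=[CH2:2]>>C[Si](C)(C)O[C:8]1=[CH:6][CH:1]=[CH:5][CH2:7][CH2:2]1`.

The starting material is `[CH2:7]=[CH:5]/[CH:1]=[CH:6]\[C:8](=[CH2:2])O[Si](C)(C)C`, an open chain of six carbons with three double bonds. Walk along it from one end. C2 is a bare methylene end, double-bonded to C8. C8 is joined to C6, C6 is double-bonded to C1, C1 is joined to C5, and C5 is double-bonded to C7, the other methylene end. On the middle double bond, C8 and C5 stand cis as drawn. C6, C1 and C5 each carry one hydrogen and no other group.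

The chain has one substituent, a trimethylsilyloxy group on C8: an oxygen bonded to C8, and on that oxygen a silicon with three methyl groups. This group therefore sits on the carbon next to C2, one of the two carbons that join. C7 and its neighbour C5 carry hydrogens alone.

The product is `C[Si](C)(C)O[C:8]1=[CH:6][CH:1]=[CH:5][CH2:7][CH2:2]1`. It is a six-membered carbon ring with two double bonds. Going round, the ring runs C8, C6, C1, C5, C7, C2 and back to C8. C7 and C2 are now neighbouring ring methylene carbons. The trimethylsilyloxy group stays on C8, which is now a ring carbon in a double bond and still stands next to C2.

For this reaction's class there is a card, counted over 39 reactions that we computed ourselves; as drawn, each is a 6 pi electrocyclic ring closure, and each has a path that joins its two ends; all of them start from a 2-substituted hexatriene. Energies are electronic energies at ωB97M-V/def2-TZVP//B3LYP-D3(BJ)/def2-SVP in the gas phase; a barrier counts from the minimum at the reactant end of the path. Eight of ten barriers of the card lie between 21.2 kcal/mol and 24.1 kcal/mol; the median is 22.8 kcal/mol. Tried on its own members, each left out in turn, the median of the others misses the calculated barrier by 1.0 kcal/mol on the mean; 90% of these estimates lie within two kcal/mol. Left out in its turn, this reaction is given 22.8 kcal/mol. The barrier from the calculation itself is 23.8 kcal/mol. This barrier lies inside the span in which eight of ten of the card's barriers lie. At 1.0 kcal/mol too low, the estimate's miss is about as large as the card's mean error of 1.0 kcal/mol. At the saddle point, C7-C2 measures 2.27 Å to 2.29 Å in eight of ten of the card's reactions, 2.28 Å by the card's estimate and 2.27 Å in the calculation. Judged by how far the bond changes have come, the transition state is central.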